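`C=C[N:3]=[N+:6]=[N-:5].Fc1ccccc1[C:1]#[CH:9]>>C=C[n:3]1[n:6][n:5][c:1](-c2ccccc2F)[cH:9]1`

`C=CC[N:3]=[N+:6]=[N-:5].Fc1ccccc1[C:1]#[CH:9]>>C=CC[n:3]1[n:6][n:5][c:1](-c2ccccc2F)[cH:9]1`

Read from left to right, both reactions drawn here are of one class: each is a 1,3-dipolar cycloaddition of an azide to an alkyne.

The single change between the two structures is the group on N3: the vinyl member carries a vinyl group there, the allyl member an allyl group. In the vinyl member, a carbon of the group's carbon-carbon double bond is bonded directly to N3; in the allyl member, a methylene carbon stands between N3 and that double bond. N3 is itself a reacting atom, one end of a new bond in both reactions.

Each azide is a chain of three nitrogen atoms: N3 bears the group, N6 is the central atom with a formal positive charge, and the terminal N5 has a formal negative charge. The partner in both reactions is the same alkyne. Its C9 is the terminal carbon with its hydrogen, and its C1 bears a phenyl ring with fluorine on the ring carbon next to the point of attachment.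

Two bonds form in both reactions: N3-C9 joins the substituted nitrogen to the hydrogen-bearing carbon, and N5-C1 joins the terminal nitrogen to the aryl-bearing carbon. No bond breaks: N3, N6 and N5 stay linked in their chain, and C9 stays linked to C1.

Each product holds a five-membered ring of three nitrogen atoms and two carbon atoms, a triazole. The vinyl or allyl group stands on a ring nitrogen, the fluorophenyl ring on a ring carbon, and the other ring carbon keeps its hydrogen.

No structure is optimised anew for the other kind of energy: geometries and harmonic frequencies are those of B3LYP-D3(BJ)/def2-SVP; which barrier is the lower is said only for gaps over 1.0 kcal/mol; a barrier means, for both members, the height above the separated molecules; all barriers here come from one level, B3LYP-D3(BJ)/def2-SVP, in the gas phase; the free energies are for 298.15 K, each molecule taken as an ideal gas at 1 atm; from two separated molecules a barrier in free energy also counts the free motion that is lost when the two move as one at the saddle point, which the electronic energy leaves out.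

In electronic energy the calculation gives 15.5 kcal/mol for the vinyl member and 13.3 kcal/mol for the allyl member; between the two lies a gap of 2.2 kcal/mol, the allyl member being the lower.

In free energy, the vinyl member has a barrier of 27.2 kcal/mol and the allyl member one of 26.8 kcal/mol; with 0.4 kcal/mol between the two, the barriers are too close to call.

The vinyl member's barrier moves by +11.7 kcal/mol from electronic energy to free energy, the allyl member's by +13.5 kcal/mol; taken as the allyl member's barrier less the vinyl member's, the gap is -2.2 kcal/mol in electronic energy and -0.4 kcal/mol in free energy, a move of 1.8 kcal/mol.

With 420 pairs of 327 reactions of this class counted, a barrier's move has a median size of 12.5 kcal/mol, a gap's move one of 0.5 kcal/mol, and eight of ten gaps move by no more than 1.0 kcal/mol; counted over the 226 pairs whose gap is called in electronic energy: the same order in free energy in 165, the other order in 3, too close to call in 58; this pair is one of those counted.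

Turning to a further pair of the class, the gap in free energy is estimated as the gap in electronic energy, plus or minus 1.0 kcal/mol in eight cases of ten; a single barrier is another matter: its median move, 12.5 kcal/mol, is at least twice the gap's, 0.5 kcal/mol; how true the harmonic treatment is lies outside these numbers.

Worked on this pair: a move of 1.8 kcal/mol, beyond the allowance of 1.0 kcal/mol; the order of the two is called in electronic energy and too close to call in free energy.

How often such an estimate holds was counted on some computed cases of the class; for further cases it may hold less often.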